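`C/[CH:4]=[N+:7]1/CCC(=O)[N-:1]1.N#CC[N:9]=[CH2:6]`

A methyl group sits on C4, a carbonyl group stands next to N1, a cyanomethyl group sits on N9, and C6 is a methylene end in the step `C/[CH:4]=[N+:7]1/CCC(=O)[N-:1]1.N#CC[N:9]=[CH2:6]>>C[C@H:4]1[N:7]2CCC(=O)[N:1]2[CH2:6][N:9]1CC#N`. The step drawn here, read from left to right, is a 1,3-dipolar cycloaddition of an azomethine imine to an imine. Partner A is `C/[CH:4]=[N+:7]1/CCC(=O)[N-:1]1`, which bears N1, C4 and N7, and partner B is `[CH2:6]=[N:9]CC#N`, which bears C6 and N9.

Partner A carries a five-membered ring. In the drawing, C4 is double-bonded to the positively charged N7, and N1 bears the formal negative charge. In partner B, N9 is double-bonded to C6.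

Which bonds have to change? Two bonds form: C4-N9 and N1-C6. C4-N7 drops to a single bond, and N9-C6 drops to a single bond.

Does an intermediate interrupt this change, or does one saddle point carry all of it? In the calculation, the path has a single stage.

How long are the new contacts at that saddle point? The optimised exo structure has 2.13 Å for C4-N9 and 1.98 Å for N1-C6 at the transition state.

Lengths alone leave the electronic side of the bonds open. The charges are IAO charges and the bond orders are of Wiberg's kind, in the IAO basis, at B3LYP-D3(BJ)/def2-SVP. With that settled, how far has each bond come? The saddle point shows C4-N9 with a bond order of 0.38 at the transition state and N1-C6 with a bond order of 0.48. The two bonds drawn double on the left stand at C4-N7 with a bond order of 1.36 and N9-C6 with a bond order of 1.43. C4-N9 has made 39% of its change in bond order, and N1-C6 has made 48% of its change in bond order.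

Where does this place the saddle point between the two ends? On average the two forming bonds stand at 44% of their change in bond order, and this is a central transition state.

Which partner gives electrons on the way there? Partner A has given up 0.16 e of charge at the transition state, and partner B has taken up 0.16 e of charge at the transition state. On the orbital side, the gap from the HOMO of partner A to the LUMO of partner B at B3LYP-D3(BJ)/def2-SVP, 4.8 eV, is smaller than the gap from the HOMO of partner B to the LUMO of partner A at B3LYP-D3(BJ)/def2-SVP, 6.4 eV.

Where on the two partners does the charge show up? For the nitrogen bearing the formal negative charge, the path has N1 with a charge of -0.38 e at the reactant end of the path beside N1 with a charge of -0.27 e at the transition state. For the nitrogen of partner B, it has N9 with a charge of -0.28 e at the reactant end of the path beside N9 with a charge of -0.37 e at the transition state.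

What does it cost to bend each partner into its shape at the saddle point? For the energies from here on, the level is ωB97M-V/def2-TZVP//B3LYP-D3(BJ)/def2-SVP in the gas phase, the energies are given in free energy (harmonic, 1 atm) and a barrier is counted from the complex of the two partners, unless something else is named. The electronic distortion energy of partner B at B3LYP-D3(BJ)/def2-SVP in the gas phase, 16.0 kcal/mol, is smaller than that of partner A, 20.9 kcal/mol.

What comes back from the contact of the two bent partners? The calculation reports an electronic interaction energy of -28.3 kcal/mol between the two distorted partners at the transition state at B3LYP-D3(BJ)/def2-SVP in the gas phase.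

How high is the pass itself? The computed climb comes out as a 27.4 kcal/mol barrier at ωB97M-V/def2-TZVP//B3LYP-D3(BJ)/def2-SVP in the gas phase, in free energy (harmonic, 1 atm), above the complex of the two partners.

Where does the step end? The ring closure ends with a reaction energy of -14.0 kcal/mol at ωB97M-V/def2-TZVP//B3LYP-D3(BJ)/def2-SVP in the gas phase, in free energy (harmonic, 1 atm), between the minima at the two ends of the path.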